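Student: What happens to the atoms in this step: `O(c1[c:3]cc(-c2cnccc2)nc1C(=O)NCC(O)=O)C[CH:1]=[CH2:6]>>O1c2[c:3](cc(-c3cnccc3)nc2C(=O)NCC(O)=O)[C@H:1](C1)[CH2:6]`?

Tutor: Let us begin with the bonds. C1-C3 has to form, and no bond breaks in the drawing. C6-C1 is a double bond on the left, and on the right it falls to a single bond. The change drawn is a closure of a five-membered ring by an aryl radical onto an allyl group.

Now look at what surrounds the reacting atoms. C3 belongs to a pyridine ring and carries the unpaired electron. One ring neighbour of C3 bears a hydrogen, and the other holds the ether oxygen. From that oxygen a methylene group runs to C1, which bears one hydrogen, and C6 is the methylene end of the allyl group. The new bond therefore joins two atoms of one molecule. On the right, C6 carries the unpaired electron, outside the new ring. Further off, the pyridine ring holds a second pyridine ring and an amide side chain ending in a carboxylic acid.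

Two questions come from this. How far apart are C1 and C3 at the transition state? And how long is C6-C1 there?

The computation finds C1-C3 at 2.31 Å at the saddle, and C1-C3 measuring 1.52 Å at the end of the path. The allyl group shows C6-C1 of length 1.32 Å at the start of the path, C6-C1 measuring 1.34 Å at the transition state and C6-C1 measuring 1.49 Å at the end of the path.

How high is the climb to that transition state, and where does the step end? Now for the energies: barriers start from the starting minimum, in gas-phase electronic energy. The neural network potential OrbMol v2 yielded both geometries and energies. The climb comes out as a barrier of 3.4 kcal/mol. The step carries a reaction energy of -33.8 kcal/mol, between the minima at either end. The path started from one initial conformer. The potential approximates ωB97M-V in def2-TZVPD.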